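Which bonds between the labelled atoms have to be made and broken in `C[N:2]1[C:4](=[O:6])[C:7](=[O:8])[CH:9]=[C:1]1c1cccc(C#N)c1>>C/[N:2]=[C:1](\c1cccc(C#N)c1)[CH:9]=[C:7]=[O:8].[C-:4]#[O+:6]`? The step drawn here, read from left to right, is a loss of carbon monoxide from a pyrrole-2,3-dione to an imidoylketene. The two bonds to break are N2-C4 and C4-C7, and both end at C4. The reactant `C[N:2]1[C:4](=[O:6])[C:7](=[O:8])[CH:9]=[C:1]1c1cccc(C#N)c1` is a five-membered ring of N2, C4, C7, C9 and C1. C4 and C7 are neighbouring carbonyl carbons, with O6 on C4 and O8 on C7, and a ring double bond joins C9 and C1. N2 carries a methyl group, C9 carries one hydrogen, and C1 carries a phenyl ring with a cyano group meta to the ring's bond to C1. One molecule stands on the left and two on the right. With N2-C4 and C4-C7 gone, the five-membered ring is open and C4 has O6 as its one neighbour. This pair of atoms is the product `[C-:4]#[O+:6]`, carbon monoxide, drawn with a negative formal charge on C4 and a positive formal charge on O6, and C4-O6 rises to a triple bond. The other product, `C/[N:2]=[C:1](/[CH:9]=[C:7]=[O:8])c1cccc(C#N)c1`, is an open chain running from N2 through C1 and C9 to C7 and O8. No bond forms between atoms that were apart in the reactant, and the chain's changes are changes of drawn bond order. N2-C1 rises to a double bond, and N2 is an imine nitrogen in the product. C9-C1 drops to a single bond. C7-C9 rises to a double bond, and C7 is the central carbon of the ketene. The class is one in which one molecule becomes two; each reaction energy is the difference between the separate, relaxed molecules of the two sides: what the product side has, less what the reactant side has; the level is B3LYP-D3(BJ)/def2-SVP in the gas phase, for geometries and harmonic frequencies too. The electronic reaction energy of this step, 40.6 kcal/mol, becomes 35.5 kcal/mol with zero-point energy: the correction amounts to -5.1 kcal/mol. Splitting one molecule into two turns some vibrations into free motion; each vibration holds zero-point energy even at absolute zero, and the product side carries less of that energy. Over all 8,144 computed steps in which one molecule becomes two, whatever their class, none larger than 24 non-hydrogen atoms, the correction has a median of -3.8 kcal/mol, and four in five lie between -5.0 kcal/mol and -2.4 kcal/mol; for a step whose class is not counted, that gives: electronic reaction energy less 3.8 kcal/mol, margin 1.4 kcal/mol. Set apart as this class, 226 counted steps show a median correction of -4.8 kcal/mol, with -5.1 kcal/mol to -4.6 kcal/mol for four in five; the step told here stands at the lower end of that range. With the class known, take 4.8 kcal/mol off a further step's electronic reaction energy to get the one with zero-point energy, with a margin of 0.3 kcal/mol, as far as that range reaches from the median; both margins are on the correction between the two kinds of energy, neither on the level's own error. For this step the coarser estimate is 36.8 kcal/mol, the computed value 35.5 kcal/mol: 1.3 kcal/mol away, inside the coarser rule's margin of 1.4 kcal/mol. By the class's median, 40.6 kcal/mol less 4.8 kcal/mol, the estimate for this step is 35.8 kcal/mol: a gap of 0.3 kcal/mol to the computed 35.5 kcal/mol, inside the class's margin of 0.3 kcal/mol; of the two the class's rule lands nearer. On the same geometries the more reliable ωB97M-V/def2-TZVP gives this step an electronic reaction energy of +29.8 kcal/mol.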